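`COC(=O)[C:10]1=[CH:5]CCCC1=O.FC(F)(F)[C:7](=[O:8])[O:6][OH:2]>>COC(=O)[C@:10]12C(=O)CCC[C@H:5]1[O:2]2.FC(F)(F)[C:7]([OH:8])=[O:6]`

`COC(=O)[C:10]1=[CH:5]CCCC1=O.C[C:7](=[O:8])[O:6][OH:2]>>COC(=O)[C@@:10]12C(=O)CCC[C@@H:5]1[O:2]2.C[C:7]([OH:8])=[O:6]`

Taken from left to right as drawn, each of the two reactions is an epoxidation of an alkene by a peracid (the Prilezhaev reaction).

Both the trifluoromethyl member and the methyl member have the same alkene on the left-hand side: a six-membered ring ketone with a methyl ester group on the ring carbon next to the ketone carbon. Its double bond joins C10, which bears the ester group, to C5, which bears one hydrogen. Beside it stands a peracid in which C7 carries a double bond to O8 and a single bond to O6, with O6 joined to O2 and O2 to H2. On the right-hand side of each member stand an epoxide and a carboxylic acid. The epoxide holds a three-membered ring of two carbons and one oxygen. The bonds C10-O2 and C5-O2 are new, and O2 is the ring oxygen. C10-C5 drops to a single bond. O2-O6 and O2-H2 are gone. In the acid, H2-O8 is a new bond, C7-O8 drops to a single bond and O6-C7 rises to a double bond. The one group that is changed stands on C7: trifluoromethyl in one member, methyl in the other. On the left-hand side it is attached to C7, an atom whose bonds to O6 and O8 change, and it lies further off from O2, C10 and C5. On the right-hand side it stands on C7 of the carboxylic acid, and the epoxide carries neither group.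

Both reaction energies are defined alike: the difference between the separate, relaxed molecules of the two sides, with the left-hand side subtracted; lower means more negative or less positive, and a lower member is named only where the two differ by more than 1.0 kcal/mol; the structures of reactants and products were optimised once, at B3LYP-D3(BJ)/def2-SVP, and both levels use them; what is compared throughout is the electronic reaction energy in the gas phase.

At B3LYP-D3(BJ)/def2-SVP, -46.9 kcal/mol is computed as the reaction energy of the trifluoromethyl member, -43.4 kcal/mol as that of the methyl member; the difference comes to 3.5 kcal/mol, and the lower value belongs to the trifluoromethyl member.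

The trifluoromethyl member's reaction energy at B3LYP-D3(BJ)/def2-TZVP amounts to -43.8 kcal/mol, the methyl member's to -40.4 kcal/mol; the two differ by 3.4 kcal/mol, with the trifluoromethyl member the lower.

The methyl member's reaction energy less the trifluoromethyl member's equals the energy of an exchange on paper, in which the methyl member's reaction runs forwards and the trifluoromethyl member's backwards.

On going from B3LYP-D3(BJ)/def2-SVP to B3LYP-D3(BJ)/def2-TZVP the reaction energy of the trifluoromethyl member shifts by +3.1 kcal/mol, the one of the methyl member by +3.0 kcal/mol; the difference between the two changes by 0.1 kcal/mol, from +3.5 kcal/mol to +3.4 kcal/mol.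

The count for this class covers 756 pairs built from 492 reactions: the median shift of a reaction energy is 2.8 kcal/mol in size, the median change of a difference 0.2 kcal/mol; eight in ten differences change by 0.5 kcal/mol or less; for the 418 pairs that can be ranked at B3LYP-D3(BJ)/def2-SVP, the ranking at B3LYP-D3(BJ)/def2-TZVP is the same in 401, reversed in none and too close to call in 17; this pair is one of the pairs counted for the class.

If a further pair from the class is to be judged, the difference at B3LYP-D3(BJ)/def2-SVP is kept as the estimate at B3LYP-D3(BJ)/def2-TZVP, with 0.5 kcal/mol either way covering eight cases out of ten; of the 418 ranked pairs the ranking survives in 401; one reaction energy alone shifts by 2.8 kcal/mol in the median, at least double the 0.2 kcal/mol of a difference; the 0.5 kcal/mol reflects how the differences scatter, not how accurate either level is.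

In this pair the difference changes by 0.1 kcal/mol, within the rule's 0.5 kcal/mol; the trifluoromethyl member stays the lower member, at B3LYP-D3(BJ)/def2-SVP and at B3LYP-D3(BJ)/def2-TZVP.

How often such an estimate holds was counted on some computed cases of the class; for further cases it may hold less often.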